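`[H]/N=[C:2](/[C:3]#[N:7])[O:9][CH:15]=[O:14]>>N=[c:2]1[n:7][c:3]1[O:14][CH:15]=[O:9]` goes up on the left of our board as the first reaction, and `[H]/[N:5]=[CH:8]/OC[CH2:11][OH:4]>>C(O[CH2:8][NH2:5])[CH:11]=[O:4]` on the right as the second reaction. We take them one at a time and read what the drawings give us.

We start on the left. What goes in is one molecule, `[H]/N=[C:2](/[C:3]#[N:7])[O:9][CH:15]=[O:14]`. At its centre sits C2, a carbon with three neighbours. One is an imine nitrogen, doubly bonded to C2 and carrying a hydrogen; it bears no label, and on the right of the arrow it is still attached to C2. Another neighbour is the cyano group, C3 triply bonded to N7. The third is O9, the singly bonded oxygen of a formate ester. O9 continues to the formyl carbon C15, and C15 holds its hydrogen and the carbonyl oxygen O14.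

Now we follow the changes. The carbonyl oxygen reaches the cyano carbon, and O14-C3 forms. The ester oxygen lets go of the central carbon, and C2-O9 breaks. Inside the formate the two oxygens swap roles: C15-O14 drops to a single bond, and O9-C15 rises to a double bond. The formate has walked from C2 to C3 and is now held by its other oxygen. The cyano nitrogen binds the carbon that O9 has left, and C2-N7 forms, while C3-N7 drops from a triple to a double bond. In the product `N=[c:2]1[n:7][c:3]1[O:14][CH:15]=[O:9]` we find a three-membered ring of C2, N7 and C3, which the starting molecule does not have. The imine nitrogen hangs outside that ring on C2, and the formate hangs on C3 through O14. We count two bonds that form and one that breaks, all of them between carbon, nitrogen and oxygen. The two hydrogens of the molecule, one on the imine nitrogen and one on C15, stay where they are. At the transition state the reacting atoms form a ring of six.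

The level is ωB97M-V/def2-TZVP on geometries from B3LYP-D3(BJ)/def2-SVP in the gas phase throughout; each barrier is counted from the minimum at the reactant end of the path. Temperature 298.15 K; zero-point and thermal terms from a frequency calculation at B3LYP-D3(BJ)/def2-SVP. For the first reaction, in kcal/mol: 57.8 in electronic energy, 55.2 with zero-point energy, 55.2 as an enthalpy, 55.8 as a free energy (harmonic, 1 atm), 55.6 as a free energy (low modes after Grimme, 1 M).

We move to the right of the board. What goes in is again a single molecule, `[H]/[N:5]=[CH:8]/OC[CH2:11][OH:4]`, an open chain. At one end is an imine, N5 doubly bonded to C8, with one hydrogen on each. C8 is tied through an unlabelled oxygen to a methylene group, and that methylene group to C11. C11 carries two hydrogens, of which H11 is the one that moves, and the hydroxyl group, O4 with its hydrogen H4. We have an imidate at one end of the chain and a primary alcohol at the other.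

The chain passes two hydrogens from its alcohol end to its imine end. C11-H11 breaks and C8-H11 forms: carbon hands a hydrogen to carbon. O4-H4 breaks and N5-H4 forms: oxygen hands a hydrogen to nitrogen. The heavy atoms adjust: O4-C11 rises to a double bond, and C8-N5 drops to a single bond. The product `C(O[CH2:8][NH2:5])[CH:11]=[O:4]` has an aldehyde where the alcohol was, and an amino group on a saturated carbon where the imine was. The skeleton of the chain is untouched, and neither drawing has a ring. We count two bonds that form and two that break, every one of them a bond to hydrogen. At the transition state the reacting atoms C8, H11, C11, O4, H4 and N5 form a ring of six.

The barrier of the second reaction, kind by kind, in kcal/mol: 52.9 (electronic energy), 49.0 (with zero-point energy), 48.4 (enthalpy), 49.4 (free energy, harmonic, 1 atm), 49.5 (free energy, low modes after Grimme, 1 M). From 1 atm to 1 M neither free-energy barrier moves: in each reaction one species becomes one saddle point. The low modes' treatment after Grimme moves the first reaction's barrier by -0.2 and the second's by +0.1 kcal/mol in the last step, apart from the standard state.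

Reading the moving atoms off the two drawings, in the second reaction a hydrogen is among the atoms whose bonds form or break, in the first reaction none is; both start from one molecule and end as one. We stand back and look at both arrows. Each starts from an imine with a hydrogen on its nitrogen and an oxygen on the imine carbon. Each has six reacting atoms in a ring at the transition state. In the first reaction the imine stays, and a cyano group is used up to build a ring; in the second reaction the imine itself is used up, and an aldehyde appears. In the first reaction a formate group moves; in the second reaction the movers are two hydrogens. The first reactant has a triple bond and an ester carbonyl group, and the second reactant has neither.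

With the formate shift set beside the hydrogen transfer, the first reaction's barrier is the higher in both: by 4.9 kcal/mol in electronic energy and by 6.1 kcal/mol in free energy (low modes after Grimme, 1 M), a gap wider by 1.2 kcal/mol. The calculation finds that adding zero-point energy moves the second reaction's barrier by -3.9 and the first reaction's by -2.6 kcal/mol: the second reaction's step is the lower by 1.3 kcal/mol. We count two bonds to hydrogen off the drawing of the one reactant and seven off the other, and the first reaction has two modes above 2,500 cm-1 in the reactant and two at the saddle point; the second has seven and five; in both the first count equals the number of bonds to hydrogen atoms. C11-H11 and O4-H4 are the two bonds to hydrogen that break, and the modes above 2,500 cm-1 move the first reaction's barrier by +0.2 and the second's by -9.4 kcal/mol: the second reaction's part is the lower by 9.6 kcal/mol; all other modes together move the first's by -2.8 and the second's by +5.5 kcal/mol. The zero-point step is the lower where a hydrogen is among the atoms whose bonds form or break, as in 79 of 100 pairs of this kind. The modes above 2,500 cm-1 are the stretches of the bonds to hydrogen; in the second reaction the two bonds to hydrogen that break have no such stretch at the saddle point, and these stretches' zero-point energy comes off the barrier. For the formate shift, -2.6 kcal/mol is the first reaction's zero-point step; the 117 reactions from one molecule with no hydrogen among the atoms whose bonds form or break, whose changing bonds close a ring of six, have a median of -2.2, with the first tenth at -3.9 and the last at -0.5 kcal/mol: it lies between the two tenths. And for the hydrogen transfer from the alcohol end to the imine end, the second reaction's zero-point step, -3.9 kcal/mol, lies between the first and the last tenth of the 1,084 reactions from one molecule with a hydrogen among the atoms whose bonds form or break, whose changing bonds close a ring of six: median -3.9, first and last tenth -5.4 and -2.1 kcal/mol.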